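Let us start with what is drawn. The reactant is `C1COC([C@@H:7]([CH2:9][CH:8]=[CH2:1])[CH:4]=[CH2:3])O1`. C7 carries three carbon groups: the acetal carbon of a five-membered ring with two oxygens, the vinyl group made of C4 and C3, and the allyl chain that runs through C9 and C8 out to C1. So we have six carbons in a row, C3, C4, C7, C9, C8, C1, with a double bond at each end of the chain. The product is `C1COC(/[CH:7]=[CH:4]\[CH2:3][CH2:1][CH:8]=[CH2:9])O1`. Reading one against the other, C9-C7 breaks and C1-C3 forms. C7-C4 rises to a double bond, and so does C8-C9. C4-C3 drops to a single bond, and likewise C1-C8. The reacting atoms close a ring of six at the transition state, and its shape is a boat.

What would we say from the drawing alone? A forecaster who saw only the structures tried it. The forecaster reasoned that the acetal group on C7 would stabilise partial radical or positive character at that carbon (probably a mistake for positive character, since the oxygens lie beyond a saturated carbon and withdraw electrons inductively), so that the loosening of C9-C7 should be eased. It therefore expected C9-C7 to change before C1-C3. The forecaster argued that the product would have the more substituted alkene, so the step should run downhill, and it expected a central transition state. For the barrier, the forecaster thought the penalty of the boat would be only partly offset by the acetal group. The forecaster pictured a single pericyclic event with no intermediate, so the path should run in one stage.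

Now we walk along the computed path, and we need two conventions on the board. For the energies, the level is B3LYP-D3(BJ)/def2-SVP in the gas phase and the energies are given in electronic energy, unless something else is named; a barrier is counted from the minimum at the reactant end of the path. For the bonds, by bond order is meant the Wiberg bond order in the IAO basis.

We look at the two ends of the chain, C1 and C3, and at the bond between C9 and C7, right where the stretch opens: 1% into the stretch of the path in which the bonds change, the electronic energy at B3LYP-D3(BJ)/def2-SVP in the gas phase stands at 17.5 kcal/mol above the minimum at the reactant end of the path; C1-C3 is 2.74 Å long (bond order 0.02), C9-C7 is 1.65 Å long (0.91).

Where is the top of the path? In the calculation, the transition state comes at 53% of the stretch of the path in which the bonds change. On its place, the blind forecast that the transition state would be central holds: judged by how far the bond changes have come, the transition state is central. The climb to that point is a barrier in electronic energy above the minimum at the reactant end of the path at B3LYP-D3(BJ)/def2-SVP in the gas phase that comes to 40.7 kcal/mol. Beside it we write the single-point value on the same geometry, a barrier in electronic energy above the minimum at the reactant end of the path at ωB97M-V/def2-TZVP//B3LYP-D3(BJ)/def2-SVP in the gas phase that comes to 48.1 kcal/mol. As for the height, the blind forecast of 38.0 kcal/mol for the barrier in electronic energy above the minimum at the reactant end of the path at B3LYP-D3(BJ)/def2-SVP in the gas phase was 2.7 kcal/mol too low.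

Next we look at the same pair of bonds on the product side of the top: 73% into the stretch of the path in which the bonds change, the electronic energy at B3LYP-D3(BJ)/def2-SVP in the gas phase stands at 35.5 kcal/mol above the minimum at the reactant end of the path; C1-C3 is 2.01 Å long (bond order 0.67), C9-C7 is 2.45 Å long (0.15).

What about the number of stages on the way? The blind forecast that the path would run in one stage holds: the path has a single stage.

That leaves the sequence of the two sigma bonds. For each bond the calculation marks a midpoint: C9-C7 reaches half of its change at 45% of the stretch of the path in which the bonds change, and C1-C3 reaches half of its change at 60% of that stretch. The blind forecast that C9-C7 would change before C1-C3 along the path has the numbers leaning in its favour: they put C9-C7 ahead, though not by enough on every measure for a firm call.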